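Student: What happens in `C[c:1]1nc[cH:7][n:4][n:5]1.COB(OC)[C:3]#[CH:6]>>COB(OC)[c:3]1[cH:7]cn[c:1](C)[cH:6]1.[N:4]#[N:5]`, and what do I allow for on the barrier of a next step like it?

Tutor: Two bonds have to be made, C1-C6 and C7-C3, and two have to be broken, C1-N5 and N4-C7. As drawn, from left to right, this step is a Diels-Alder reaction of a triazine or pyridazine with an alkyne in which dinitrogen leaves in the same kinetic step. From the saddle point the path followed at this level leads down to the aromatic ring and dinitrogen and passes the bicyclic adduct's geometry without stopping at a minimum. The triazine `C[c:1]1nc[cH:7][n:4][n:5]1` is a six-membered ring holding three nitrogen atoms. N4 and N5 are neighbours in that ring, with N5 bonded to C1 and N4 bonded to C7. C1 carries a methyl group and stands between N5 and the third ring nitrogen, while C7 carries a hydrogen. The alkyne `[CH:6]#[C:3]B(OC)OC` has C6-C3 as its triple bond: C3 carries a boron atom with two methoxy groups on it, and C6 carries a hydrogen. The product `COB(OC)[c:3]1[cH:7]cn[c:1](C)[cH:6]1` is a pyridine, a new six-membered ring with one nitrogen atom, in which C1 bears the methyl group and is bonded to C6, and C3 bears the boron and is bonded to C7. N4 and N5 come away as `N#N`. On geometries from B3LYP-D3(BJ)/def2-SVP throughout: electronic energies in the gas phase, with barriers from the separated molecules. 27.1 kcal/mol at B3LYP/def2-SVP, 17.2 kcal/mol at B3LYP-D3(BJ)/def2-SVP: this step's barrier moves by -9.9 kcal/mol between the two. In its class the 296 steps computed alike have a median move of -10.0 kcal/mol; eight of ten of those steps lie between -11.9 kcal/mol and -8.5 kcal/mol: this step lies inside that span. Take the barrier at B3LYP/def2-SVP of a next step computed alike and add the median of its class; the barrier at B3LYP-D3(BJ)/def2-SVP should lie within 1.9 kcal/mol of that: eight of ten or more of the counted steps lay inside. If nothing is added, this step's barrier at B3LYP/def2-SVP is 9.9 kcal/mol off the one at B3LYP-D3(BJ)/def2-SVP; with the median added the sum reads 17.1 kcal/mol and misses by 0.1 kcal/mol: within the allowance. This step is one of the 296 steps counted.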